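How high is the barrier when a phenyl ketone with a sugar ring on its side chain takes hydrogen from an iridium hydride? The step is this: `O[C@@H]1[C@@H](O)[C@H](C[C:1](c2ccccc2)=[O:3])OC[C@H]1O.[IrH+:4]<-1<-2<-3<-45(<-[cH]6[cH]4[cH]1[cH-]3[cH]26)<-[NH2:6]CC[N:2]5S(=O)(c1ccc(C)cc1)=O>>O[C@@H]1[C@@H](O)[C@H](C[C@H:1](c2ccccc2)[OH:3])OC[C@H]1O.[Ir+:4]<-1<-2<-3<-45([NH:6]CC[N:2]5S(c5ccc(C)cc5)(=O)=O)<-[cH]5[cH]4[cH]3[cH-]1[cH]52`

The carbon C1 carries a phenyl ring, O3 and a methylene tied to the sugar ring, which bears hydroxyl groups. Geometries and energies were produced by the neural network potential OrbMol v2. In the starting complex Ir4 holds cyclopentadienyl and a tosylated ethylenediamine. H4 sits on Ir4 and H6 sits on N6, and an ethylene bridge links N6 to N2. The step is a transfer of two hydrogens, one from iridium and one from nitrogen, to a carbonyl group. In the drawing C1-H4 and O3-H6 form while Ir4-H4 and N6-H6 break. This is a single step of the cycle, from a complex taken as formed. The whole is neutral, as the charges drawn on the metal and on its ring cancel. At the start and at the end the two molecules lie together as one complex. The aromatic ring on C1 faces the ring ligand of Ir4, and the opposite arrangement was not computed.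

The forecaster had the structures, the type of step, the method and a remark on the start, but no number. The forecaster reasoned that the hydride on Ir4 and the acidic proton on N6 set up a concerted outer-sphere transfer through a ring of atoms, with the ketone staying off the metal and H4 reaching C1 ahead of H6 reaching O3. It judged that the tosyl group on N2 slightly weakened hydride donation while making N6-H6 more acidic and helping the amido form at the end through donation from nitrogen to metal. The cyclopentadienyl ring counted as a weak donor but an uncrowded one, and the aryl group beside it was taken to gain an edge-to-face attraction at little steric cost. Loss of conjugation on reduction left the carbonyl not especially electrophilic, and sugar hydroxyl groups, if hydrogen-bonded at the start, were thought to add a little to the barrier, which the forecaster still judged modest. The energy of the whole step seemed nearly balanced, with the new carbon-hydrogen and oxygen-hydrogen pair set against an unsaturated amido, and the alcohol hydrogen-bonded to N6 left the end slightly uphill. From that balance the forecaster reasoned that the saddle point was central to slightly late for the hydride, with Ir4-H4 stretched only modestly.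

OrbMol v2 aims to copy ωB97M-V/def2-TZVPD, and a small network taught at that level on like steps corrected the electronic energies. Electronic energies contain no zero-point energy, and a hydrogen moves in this step. Numbers mean gas-phase electronic energy, measured from the starting minimum. The step crosses a 24.1 kcal/mol barrier. A single conformer and arrangement of the partners was followed, and a lower one may exist. For the barrier the guess stood at 10.0 kcal/mol, 14.1 kcal/mol too low. Counted from the start, the final form is 9.4 kcal/mol higher. The guess for the end minus the start, 2.0 kcal/mol, turned out 7.4 kcal/mol too low. The profile also holds a return barrier of 14.7 kcal/mol.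

The geometry comes next. At the transition state the hydride lies nearer to carbon than to the metal but still bridges both, and the proton is on the move. C1-H4 is 1.24 Å in the transition structure and 1.10 Å at the end; on C1-H4 at the transition state the forecaster said 1.55 Å, which is 0.31 Å too long. At the start Ir4-H4 is 1.59 Å, at the saddle point 1.90 Å; the forecast of 1.73 Å for Ir4-H4 at the transition state ended up 0.17 Å too short. The other transferred atom follows. At the start N6-H6 is 1.02 Å, at the transition state 1.21 Å. No length is given for O3-H6 at the saddle, where the method is less sure. O3-H6 is 0.98 Å at the end. Two angles describe the transfer: at the saddle point the angle Ir4-H4-C1 comes to 146°, and at the saddle point the angle N6-H6-O3 comes to 166°. The remaining frame completes the picture. O3-C1 is 1.22 Å at the start, 1.33 Å at the saddle and 1.41 Å at the end. Ir4-N6 goes from 2.14 Å at the start to 2.08 Å in the transition state and to 1.96 Å at the end, and at the start Ir4-N2 is 2.09 Å, at the saddle point 2.06 Å, at the end 2.00 Å.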